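How far does the barrier of this step depend on the kind of calculation used, and what should I allow for on the next step of its kind?

Start with the groups in `COC(=O)C[C@@:7]1([Cl:9])[N:8]=[N:3]1>>COC(=O)C[C:7][Cl:9].[N:8]#[N:3]`: the carbon C7 carries a chlorine atom, Cl9, and a methylene carbon, and that methylene carbon carries a methyl ester group. The ester group has a carbonyl carbon with a double bond to one oxygen and a single bond to a second oxygen, and this second oxygen bears the methyl group. C7 is also bonded to N8 and N3, which are joined to each other by a double bond, so these three atoms make a three-membered ring. The step drawn here, read from left to right, is a loss of dinitrogen from a diazirine to a carbene.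

Neither nitrogen carries a hydrogen or any other group, and no atom in the drawing has a formal charge. One molecule on the left gives two on the right. Two bonds break: C7-N8 and C7-N3, the two ring bonds from the carbon to the nitrogens. N8-N3 rises to a triple bond. N8 and N3 leave as the free molecule `N#N`. The other product, `COC(=O)C[C:7][Cl:9]`, has no ring, and its C7 has two neighbours: Cl9 and the methylene carbon. C7-Cl9 is drawn as a single bond on both sides. The methylene group and the ester group are drawn alike on both sides.

Geometries from B3LYP-D3(BJ)/def2-SVP; on them electronic energies in the gas phase, barriers from the reactant at its lowest located minimum. 37.8 kcal/mol at M06-2X/def2-TZVP, 35.7 kcal/mol at ωB97M-V/def2-TZVP: this step's barrier moves by -2.1 kcal/mol between the two. Of its class 56 steps are computed alike: for them that move has a median of -2.1 kcal/mol, and eight of ten lie between -2.4 kcal/mol and -1.8 kcal/mol: this step lies inside that span. In eight of ten or more of these steps the class's median, added to the barrier at M06-2X/def2-TZVP, gave the barrier at ωB97M-V/def2-TZVP to within 0.3 kcal/mol: on a next step of the class computed alike allow for that much. On this step itself 37.8 kcal/mol with the median added gives 35.7 kcal/mol, 0.0 kcal/mol from the 35.7 kcal/mol at ωB97M-V/def2-TZVP: within that allowance; with nothing added the two barriers lie 2.1 kcal/mol apart; this step is one of the 56 steps counted.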